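For `N[C:9](=O)[C:1]#[N:6]>>N[C:9](=O)[N+:6]#[C-:1]`, the bond to make is C9-N6 and the bond to break is C9-C1.

A carbon-nitrogen bond forms and a carbon-carbon bond breaks: this step and the other members of its class, steps that start from one molecule, taken from two public data sets and computed anew, share this pattern of bonds.

Membership goes by the changing bonds and by which of them share an atom, not by what else the molecule bears; the largest member has 10 non-hydrogen atoms.

The reactant is a small primary amide with five non-hydrogen atoms and no formal charge anywhere. Its carbonyl carbon, C9, carries three things: the doubly bonded oxygen, the amino group with its two hydrogens, and C1. C1 is the carbon of a cyano group, bonded to C9 and, by a triple bond, to N6. N6 is a terminal atom and bonds to nothing but C1. C9 has no bond to N6 in the reactant; the two are linked only through C1. The two bonds named above share C9, and C1 and N6 are already neighbours. The unit that shifts is the whole amide carbonyl, C9 with its oxygen and amino group, passing from the carbon end of the cyano group to the nitrogen end. At the saddle point C9, C1 and N6 form a ring of three atoms. The product is an isocyanide: C9 now bears N6 where it bore C1, N6 bears C9 and C1 with a formal positive charge, and C1 is the terminal atom, bound to N6 alone, with a formal negative charge.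

Electronic energies in the gas phase, barriers from the minimum at the reactant end of the path; both levels on geometries from B3LYP-D3(BJ)/def2-SVP.

This step's barrier reads 43.2 kcal/mol at M06-2X/def2-TZVP and 42.6 kcal/mol at ωB97M-V/def2-TZVP, a move by -0.6 kcal/mol.

Among the 297 steps of its class computed alike the median move is -0.6 kcal/mol; between -1.4 kcal/mol and +2.3 kcal/mol lie eight of ten: this step lies inside that span.

A median move of -0.6 kcal/mol is less than the scatter around it: the allowance counts for more than the median; take the barrier at M06-2X/def2-TZVP of a next step computed alike and add the median of its class; the barrier at ωB97M-V/def2-TZVP should lie within 2.9 kcal/mol of that: it held in eight of ten or more of these steps.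

For this step the sum of 43.2 kcal/mol and the median is 42.6 kcal/mol; the barrier at ωB97M-V/def2-TZVP is 42.6 kcal/mol, 0.0 kcal/mol away, within the allowance; without the median the distance is 0.6 kcal/mol.

This step is one of the 297 steps counted.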